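`[cH:4]1[c:7](c2c(cc1)cc([nH:1]2)C(=O)Nc1nc(-c2nncn2C(C)C)ccc1)[NH:3][C:5]([CH3:2])=[O:8]`

The part that moves is the acetyl arm, and your question comes down to the bond C5-N3 in this molecule: `[cH:4]1[c:7](c2c(cc1)cc([nH:1]2)C(=O)Nc1nc(-c2nncn2C(C)C)ccc1)[NH:3][C:5]([CH3:2])=[O:8]`. What happens here is a turn about the carbon-nitrogen bond in an N-aryl amide. On the carbonyl side, C5 carries O8 and the methyl carbon C2. On the other side, N3 carries H3 and the ring carbon C7. That carbon belongs to the benzene ring of an indole, with the ring carbon C4 as its neighbour on the one hand and a fusion carbon on the other. The indole nitrogen, bonded to that fusion carbon, carries H1, and this hydrogen sits on the same edge of the ring system as the arm. The carbon beside the indole nitrogen bears a carboxamide that leads to a pyridine ring, and that pyridine bears a triazole ring with an isopropyl group on its nitrogen. Energies and structures were produced by a neural network potential named OrbMol v2. The drawing leaves several things open. Which neighbour of N3 shares a side with O8 at each point? Does N3 stay in the plane of its neighbours, or does it fold as the bond turns? What happens to C5-N3 itself on the way? Where does H1 go relative to O8? Does the indole stay put? And what does the whole turn cost?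

Take the sides first, then the torsions. The side of O8 is held by C7 at the start and by H3 at the end. The torsion angle O8-C5-N3-H3 runs from about -175° through 60° at the saddle point to about 0°. The torsion O8-C5-N3-C7 passes from about 0° at the start to -66° at the transition state and to about -160° at the end. At the saddle point both groups on N3 lean toward O8, one on each face of the carbonyl plane. Now look at the nitrogen, the atom that carries the turning bond. At the start the total of the bond angles around N3 is 360°, at the transition state about 335°, at the end 357°. Then come the bonds at the carbonyl carbon. C5-N3 passes from 1.36 Å through 1.45 Å at the saddle to 1.37 Å. C5-O8 passes from 1.22 Å through 1.20 Å at the saddle to 1.22 Å. C5-C2 passes from 1.51 Å through 1.50 Å at the saddle to 1.51 Å. Now follow H1, on the indole nitrogen. The distance H1···O8 comes to 3.2 Å at the transition state, against 1.8 Å at the start and 3.3 Å at the end. Last comes the ring itself. The group joined through N3-C7 turns as well. The departure from flat about N3-C7 reads about 35° at the saddle point, against about 20° at the start and about 60° at the end. The potential approximates ωB97M-V/def2-TZVPD. That is the shape at all the points; now for the energies. Numbers mean gas-phase electronic energy, measured from the first minimum, where nothing else is named. The turn costs a climb of 21.8 kcal/mol in electronic energy to the saddle point and carries 21.9 kcal/mol as the free energy of activation at 298 K (low modes after Grimme). A single initial conformer lies behind the barrier. The end lies 5.5 kcal/mol above the start in electronic energy. The free energy of the step at 298 K comes to 5.8 kcal/mol. That leaves a barrier of 16.3 kcal/mol in electronic energy for the way back. Only one of the two ways over the top was calculated.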